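`FC(F)(F)[C:3](=[CH2:6])[N-:5][N+:2]#[C:4]c1ccccc1>>FC(F)(F)[C:3]1=[N:5][N:2]=[C:4](c2ccccc2)[CH2:6]1`

`c1ccc([C:4]#[N+:2][N-:5][C:3](c2cccnc2)=[CH2:6])cc1>>c1ccc([C:4]2=[N:2][N:5]=[C:3](c3cccnc3)[CH2:6]2)cc1`

The two reactions drawn here belong to one class: read from left to right, each is a 1,5-electrocyclisation of an N-vinyl nitrile imine.

What stays the same in both reactions is the chain that reacts: a methylene end, C6, is double-bonded to C3, C3 is bound to N5, N5 is bound to N2, and N2 is triple-bonded to C4, which carries a phenyl group. As drawn, N5 has the negative charge and N2 the positive one. In the trifluoromethyl member and the 3-pyridyl member alike, the two ends of this chain meet: C4-C6 forms, and it is the one new bond in the drawing. No bond breaks. C3-C6 drops to a single bond, N5-C3 rises to a double bond, and C4-N2 drops from a triple bond to a double bond.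

The one thing changed is the group on C3: the trifluoromethyl member carries a trifluoromethyl group there, the 3-pyridyl member a 3-pyridyl group. That group sits directly on a reacting atom: C3 gives up its double bond to C6 and takes one to N5. C6, an end of the new bond, is the neighbour of C3.

Each product is a neutral five-membered ring with two neighbouring nitrogens and one methylene carbon in it. The ring runs from C3 through N5, N2, C4 and C6 back to C3, with the changed group on C3 and the phenyl group on C4.

The level B3LYP-D3(BJ)/def2-SVP and the gas phase hold for every barrier here; no lower barrier is named where the two lie within 1.0 kcal/mol; a barrier means, for both members, the height above the reactant at its lowest located minimum; the geometries come from B3LYP-D3(BJ)/def2-SVP for both kinds of energy, the harmonic frequencies from the same level; a zero-point-corrected energy holds the electronic energy and the zero-point energy of the harmonic vibrations.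

In electronic energy the barrier is 19.3 kcal/mol for the trifluoromethyl member and 16.0 kcal/mol for the 3-pyridyl member; the 3-pyridyl member's is the lower by 3.3 kcal/mol.

The barriers in the zero-point-corrected energy are 18.6 kcal/mol for the trifluoromethyl member and 15.4 kcal/mol for the 3-pyridyl member: the 3-pyridyl member has the lower one, by 3.2 kcal/mol.

With the change of the kind of energy the trifluoromethyl member's barrier moves by -0.7 kcal/mol and the 3-pyridyl member's by -0.6 kcal/mol: the gap (the 3-pyridyl member's barrier less the trifluoromethyl member's) goes from -3.3 kcal/mol to -3.2 kcal/mol and so moves by 0.1 kcal/mol.

Over 86 counted pairs, made of 59 reactions of this class, a single barrier moves by a median of 0.6 kcal/mol, the gap of a pair by a median of 0.1 kcal/mol, signs left aside; eight of ten gaps keep within 0.1 kcal/mol; counted over the 41 pairs whose gap is called in electronic energy: the same order in the zero-point-corrected energy in 36, the other order in none, too close to call in 5; the count holds this pair too.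

With a further pair of the class in view, the estimate of the gap in the zero-point-corrected energy is the gap in electronic energy, to within 0.1 kcal/mol in eight cases of ten; the barriers themselves move at least twice as far: 0.6 kcal/mol in the median against 0.1 kcal/mol; the 0.1 kcal/mol comes from the spread of the gaps' moves and holds nothing of the error of the harmonic treatment.

Worked on this pair: a move of 0.1 kcal/mol, within the 0.1 kcal/mol that eight of ten keep; the pair's order holds: the 3-pyridyl member has the lower barrier in electronic energy and in the zero-point-corrected energy.

How often such an estimate holds was counted on some computed cases of the class; for further cases it may hold less often.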